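`C=C[N:6]=[N+:4]=[N-:7].c1coc([C:2]#[CH:3])n1>>C=C[n:6]1[n:4][n:7][c:2](-c2ncco2)[cH:3]1`

`C[N:6]=[N+:4]=[N-:7].c1coc([C:2]#[CH:3])n1>>C[n:6]1[n:4][n:7][c:2](-c2ncco2)[cH:3]1`

The two reactions shown share their class: either one, taken from left to right as drawn, is a 1,3-dipolar cycloaddition of an azide to an alkyne.

Same in both reactions: one partner is an oxazole ring carrying an alkyne, with C2 on the ring side and C3 at the terminal end, and the other partner holds an azide chain, N6, N4, N7, with N4 in the middle and N7 at the free end. Each left-hand side is two separate molecules: in the vinyl member the azide with a vinyl group plus the alkyne, in the methyl member the azide with a methyl group plus that same alkyne. Each right-hand side is one molecule, built around a five-membered ring of N6, N4, N7, C2 and C3, with the oxazole ring attached at C2.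

For both members, two new bonds appear: N6-C3 forms and N7-C2 forms, and these close the ring. The double bonds N6-N4 and N4-N7 and the triple bond C3-C2 of the left-hand side are gone as drawn; those atom pairs remain joined as bonds of the new ring.

The changed group is the one on N6: vinyl in the vinyl member, methyl in the methyl member. On the left it sits on the azide end that gets the new bond to C3; on the right it sits on that same atom, now a ring nitrogen. On both sides it stands directly on an atom whose bonds change.

One definition serves both members: right-hand side less left-hand side, taken between the separate, relaxed molecules of the two sides; the four numbers rest on the structures optimised at B3LYP-D3(BJ)/def2-SVP, on which the harmonic frequencies are computed at the same level; lower means more negative or less positive, and a lower member is named only where the two differ by more than 1.0 kcal/mol; the level B3LYP-D3(BJ)/def2-SVP and the gas phase are common to the four reaction energies; each free energy is that of ideal gases at 1 atm and 298.15 K; two molecules end as one in both reactions: translation and rotation are given up for vibration, a loss of entropy that the free energy counts and the electronic energy does not.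

In electronic energy the reaction energy of the vinyl member is -74.9 kcal/mol and that of the methyl member -78.3 kcal/mol: a difference of 3.4 kcal/mol, and the methyl member lies lower.

The reaction energies in free energy are -57.1 kcal/mol (the vinyl member) and -60.7 kcal/mol (the methyl member): the methyl member is lower in reaction energy by 3.6 kcal/mol.

The difference, the methyl member's reaction energy less the vinyl member's, is what a formal exchange would cost or give: the methyl member's reaction forwards together with the vinyl member's backwards.

The vinyl member's reaction energy shifts by +17.8 kcal/mol between electronic energy and free energy; the methyl member's shifts by +17.6 kcal/mol; the difference between the two changes by 0.2 kcal/mol, from -3.4 kcal/mol to -3.6 kcal/mol.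

Within the class (420 counted pairs from 327 reactions), this change of the kind of energy shifts a reaction energy by 18.2 kcal/mol and the difference within a pair by 0.4 kcal/mol, median sizes; in eight pairs out of ten the difference changes by at most 0.8 kcal/mol; of 264 pairs with a lower member in electronic energy, that member is still the lower in free energy in 225, the other one in none, and the call is too close in 39; this pair is part of that count.

On a further pair from this class, take the difference in free energy to be its value in electronic energy: within 0.8 kcal/mol of that value eight times out of ten; in 225 of the 264 ranked pairs the lower member stays the same; for a single reaction energy the median shift is 18.2 kcal/mol, two times the difference's 0.4 kcal/mol or more; agreement between the two settings is counted; the accuracy of the harmonic treatment is a separate matter.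

This pair's own difference changes by 0.2 kcal/mol between the two settings, within the rule's 0.8 kcal/mol; the methyl member stays the lower member, in electronic energy and in free energy.

How often such an estimate holds was counted on some computed cases of the class; for further cases it may hold less often.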